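`CC[C:1]#[N+:2][CH-:3]/[CH:8]=[N:9]/C`

What does exchanging the group on C1 do to the ring closure of this open-chain reactant?

The single change is the group on C1: ethyl in `CC[C:1]#[N+:2][CH-:3]/[CH:8]=[N:9]/C>>CC[c:1]1[n:2][cH:3][cH:8][n:9]1C` and 4-methoxyphenyl in `COc1ccc([C:1]#[N+:2][CH-:3]/[CH:8]=[N:9]/C)cc1>>COc1ccc(-[c:1]2[n:9](C)[cH:8][cH:3][n:2]2)cc1`. C1 is itself a reacting atom: it gains a bond to N9, and the varied group stands directly on it. The rest of the chain, from N2 through C3 and C8 to N9 with its methyl group, is identical in the two structures. In both drawings C1-N9 forms and closes the ring, C1-N2 drops from a triple to a double bond, C3-C8 rises to a double bond, and C8-N9 drops to a single bond. The drawings leave these questions open. How high is the barrier in each member? How long is the forming bond at each transition state, and what charge sits on its two ends? Where does each step end?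

Barriers are the next matter, under one convention: unless something else is named, barriers are counted from the minimum at the reactant end of the path and given in electronic energy, in the gas phase, at ωB97M-V/def2-TZVP//B3LYP-D3(BJ)/def2-SVP. In the calculation, going from the ethyl member to the 4-methoxyphenyl member raises the barrier in electronic energy above the minimum at the reactant end of the path at ωB97M-V/def2-TZVP//B3LYP-D3(BJ)/def2-SVP in the gas phase by 2.6 kcal/mol, from 1.4 kcal/mol to 4.0 kcal/mol.

Now the two transition states, with one convention for charges: charges are IAO charges and bond orders are Wiberg bond orders in the IAO basis, at B3LYP-D3(BJ)/def2-SVP. The transition state is early in both members. The changed group stands on one end of C1-N9, and the length of that bond is the thing to look at next. In the optimised structures, C1-N9 at the transition state of the 4-methoxyphenyl member, 2.64 Å, is longer than that bond at the transition state of the ethyl member, 2.59 Å. The charge on the carbon that bears the group is the next question. Here, the charge on C1 at the transition state of the 4-methoxyphenyl member, 0.19 e, is more positive than that at the transition state of the ethyl member, 0.09 e. The atom at the other end of the forming bond is N9, where the charge on N9 at the transition state of the 4-methoxyphenyl member, -0.35 e, is more negative than that at the transition state of the ethyl member, -0.32 e.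

The ring closed, the members arrive at `CCc1nccn1C` and `COc1ccc(-c2nccn2C)cc1`. For the whole step, the reaction energy in electronic energy between the minima at the two ends of the path at ωB97M-V/def2-TZVP//B3LYP-D3(BJ)/def2-SVP in the gas phase for the 4-methoxyphenyl member, -64.6 kcal/mol, is higher than that for the ethyl member, -65.7 kcal/mol.

The barriers at the level of the geometries stand beside these. The ethyl member has a barrier for the ethyl member of 2.1 kcal/mol in electronic energy above the minimum at the reactant end of the path at B3LYP-D3(BJ)/def2-SVP in the gas phase. The 4-methoxyphenyl member has a barrier for the 4-methoxyphenyl member of 3.1 kcal/mol in electronic energy above the minimum at the reactant end of the path at B3LYP-D3(BJ)/def2-SVP in the gas phase.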